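In `Fc1ccc(C[C:4]#[CH:5])cc1.C[B:6](Cl)[Cl:2]>>C[B:6](Cl)/[C:4](Cc1ccc(F)cc1)=[CH:5]\[Cl:2]`, the bonds C4-B6 and C5-Cl2 have to form and B6-Cl2 has to break. As drawn, from left to right, this step is a haloboration of an alkyne, boron and the halogen adding to one side over four centres. C4 carries the methylene group that links it to the fluorinated benzene ring, C5 carries the hydrogen, and B6 keeps its methyl group and its other chlorine atom. C4-C5 is drawn triple in the alkyne and double in the product. How high is the saddle point between these structures, and which of several numbers deserves the name of barrier? Each number needs a kind of energy and a zero. Throughout, energies are given in electronic energy at ωB97M-V/def2-TZVP//B3LYP-D3(BJ)/def2-SVP in the gas phase and a barrier is counted from the separated molecules, unless something else is named. On this convention the calculation gives a barrier of 18.8 kcal/mol at ωB97M-V/def2-TZVP//B3LYP-D3(BJ)/def2-SVP in the gas phase, in electronic energy, above the separated molecules.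

Next on the ladder of energies comes a barrier of 19.8 kcal/mol at ωB97M-V/def2-TZVP//B3LYP-D3(BJ)/def2-SVP in the gas phase, in electronic energy with zero-point energy, above the separated molecules. The following rung carries a barrier of 19.3 kcal/mol at ωB97M-V/def2-TZVP//B3LYP-D3(BJ)/def2-SVP in the gas phase, in enthalpy, above the separated molecules. Free energy brings in a barrier of 33.4 kcal/mol at ωB97M-V/def2-TZVP//B3LYP-D3(BJ)/def2-SVP in the gas phase, in free energy (harmonic, 1 atm), above the separated molecules. The treatment of low modes after Grimme gives each vibration an entropy between that of a harmonic oscillator and that of a free rotor, the closer to the rotor the softer the vibration, and it keeps zero-point energy and enthalpy harmonic. That treatment yields a barrier of 34.0 kcal/mol at ωB97M-V/def2-TZVP//B3LYP-D3(BJ)/def2-SVP in the gas phase, in free energy (low modes after Grimme, 1 atm), above the separated molecules. A change of standard state leaves two further values. For harmonic vibrations the calculation reports a barrier of 31.5 kcal/mol at ωB97M-V/def2-TZVP//B3LYP-D3(BJ)/def2-SVP in the gas phase, in free energy (harmonic, 1 M), above the separated molecules. For the treatment after Grimme it reports a barrier of 32.1 kcal/mol at ωB97M-V/def2-TZVP//B3LYP-D3(BJ)/def2-SVP in the gas phase, in free energy (low modes after Grimme, 1 M), above the separated molecules.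

The two partners also form a complex, and this offers a second zero. The saddle point then stands at a barrier of 23.8 kcal/mol at ωB97M-V/def2-TZVP//B3LYP-D3(BJ)/def2-SVP in the gas phase, in electronic energy, above the complex of the two partners. Beside it stand a barrier of 27.1 kcal/mol at ωB97M-V/def2-TZVP//B3LYP-D3(BJ)/def2-SVP in the gas phase, in free energy (harmonic, 1 atm), above the complex of the two partners and a barrier of 25.9 kcal/mol at ωB97M-V/def2-TZVP//B3LYP-D3(BJ)/def2-SVP in the gas phase, in free energy (low modes after Grimme, 1 atm), above the complex of the two partners. How far apart do the two zeros lie? Counted from the complex of the two partners the barrier in electronic energy at B3LYP-D3(BJ)/def2-SVP in the gas phase is 7.2 kcal/mol higher than counted from the separated molecules. The depth of the complex is no sharp number here: in a double-zeta basis close partners borrow each other's basis functions, and that lowers both the complex and the transition state by a few kcal/mol against the separated molecules.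

Where does the step lead? The path shows a reaction energy of -10.4 kcal/mol at B3LYP-D3(BJ)/def2-SVP in the gas phase, in electronic energy, between the minima at the two ends of the path. The step has a reaction energy of -8.9 kcal/mol at ωB97M-V/def2-TZVP//B3LYP-D3(BJ)/def2-SVP in the gas phase, in electronic energy, between the minima at the two ends of the path.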